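Bonds to make in `O=[C:2]=[CH:9]Br.COC[CH:4]=[O:1]>>COC[C@H:4]1[C@@H:9](Br)[C:2](=O)[O:1]1`: C9-C4 and C2-O1. The step drawn here, read from left to right, is a [2+2] cycloaddition of a ketene with a carbonyl compound to a beta-lactone.

Start with the ketene, `O=[C:2]=[CH:9]Br`. C2 is its central carbon, with a double bond to C9, a double bond to an unlabelled oxygen, and no hydrogen. C9 is its end carbon and bears one hydrogen and the bromine. The partner is the aldehyde `COC[CH:4]=[O:1]`, methoxyacetaldehyde. C4 is the carbonyl carbon, bearing one hydrogen and the methoxymethyl group, and O1 is the carbonyl oxygen, with its double bond to C4. The methoxy oxygen and the methylene carbon next to C4 carry no labels, and their bonds are the same on both sides of the arrow.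

Now the pairing, read off the labels. The bromine-bearing carbon of the ketene bonds to the carbonyl carbon of the aldehyde: C9-C4 forms. The central carbon of the ketene bonds to the aldehyde oxygen: C2-O1 forms. That makes two new bonds, each joining one molecule to the other. Inside the ketene, C9-C2 drops to a single bond. Inside the aldehyde, C4-O1 drops to a single bond. The unlabelled oxygen on C2 keeps its double bond. Each of the two molecules contributes two ring atoms, and each pair stays connected throughout the drawn change.

The product `COC[C@H:4]1[C@@H:9](Br)[C:2](=O)[O:1]1` has a new four-membered ring of C4, C9, C2 and O1. C2 now bears the ring's carbonyl oxygen, C9 bears hydrogen and bromine, and C4 bears hydrogen and the methoxymethyl group, with the configuration at C4 and at C9 specified as drawn.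

Both barriers count from the separated molecules, at B3LYP-D3(BJ)/def2-SVP, with geometries and harmonic frequencies of that level, as ideal gases at 298.15 K and 1 atm each; in this class two molecules meet at the saddle point. From electronic to Gibbs free energy a barrier adds three changes: zero-point energy, thermal enthalpy, and entropy times minus the temperature. The barrier goes from 14.2 kcal/mol in electronic energy to 28.3 kcal/mol in free energy: by +14.1 kcal/mol. By itself the entropy term is +13.2 kcal/mol: two molecules that moved freely are one unit at the saddle point, and that motion is now vibration. 380 reactions counted for the class: a median correction of +14.2 kcal/mol, four in five between +13.6 kcal/mol and +15.1 kcal/mol; here it lies inside that range. Among these reactions a correction of +14.2 kcal/mol brought the electronic barrier to the one in free energy, within a margin of 0.9 kcal/mol, in at least four cases in five. This reaction's own sum, 28.4 kcal/mol, misses the computed 28.3 kcal/mol by 0.1 kcal/mol: inside the margin.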